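What could the forecaster see, and what was hidden from it? It saw the two drawn structures, the reactant `C/[C:9](O)=[C:3](/C)[NH:8][CH:1]=O` and the product `[H]/[N:8]=[C:3](\C)[C:9](C)(O)[CH:1]=O`, the list of bonds that change, and the kind of calculation asked for. It saw no number. The structures themselves say this much. In the reactant the formyl carbon C1 is bonded to N8, and N8 sits on C3, which is doubly bonded to C9. C9 bears a hydroxyl group and a methyl group. In the product the formyl group sits on C9. So C9-C1 forms and N8-C1 breaks, while C9-C3 drops to a single bond and N8-C3 rises to a double bond. The four reacting atoms C1, N8, C3 and C9 make a ring of four at the saddle point.

What has to be known to guess a barrier from that? The forecaster reasoned that C9 could act as a nucleophilic carbon toward the formyl carbon, with the nitrogen lone pair pushing. It reasoned that this help would be limited, because a trigonal carbon would have to be handed over within a tight ring. The forecaster thought the formyl group would also have to twist out of its amide-like conjugation, and it guessed its barrier from these costs.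

What has to be known to place the transition state? The forecaster judged that the new carbon-carbon bond and the lost conjugation would offset each other. It expected a roughly thermoneutral step and therefore a central transition state, with both partial bonds stretched alike. The forecaster argued that the forming bond should be the longer of the two, since carbon was thought to be the larger atom.

Now the geometry. The saddle point shows C9-C1 at 2.02 Å and N8-C1 at 1.54 Å at the transition state. How much bonding lies behind these distances? For what follows, charges are IAO charges and bond orders are Wiberg bond orders in the IAO basis, at B3LYP-D3(BJ)/def2-SVP on the data set's geometries. The calculation gives a C9-C1 bond order of 0.41 at the transition state and an N8-C1 bond order of 0.83. On how far each has come: C9-C1 stands at 43% of its change in bond order, and N8-C1 stands at 33% of its change in bond order. As a mean, the two forming and breaking bonds have made 38% of their change in bond order on average.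

How high does the saddle point stand? A convention comes ahead of any energy: barriers are counted from the reactant as the data set optimised it on its own; unless something else is named they are given in electronic energy, in the gas phase, at B3LYP-D3/TZVP. The energies are the RGD1 data set's own, at B3LYP-D3/TZVP; the set assigned the saddle point to this reaction with a trained classifier and reports no path followed from it at a DFT level; bond orders and charges are ours, at B3LYP-D3(BJ)/def2-SVP on the data set's geometries. The calculation gives a 59.4 kcal/mol barrier in electronic energy at B3LYP-D3/TZVP in the gas phase (above the reactant as the data set optimised it on its own). Was the step thermoneutral? The calculation gives a reaction energy of 9.1 kcal/mol in electronic energy at B3LYP-D3/TZVP in the gas phase (between the molecules of the two sides, each as the data set optimised it on its own). At this level the calculation puts the step further uphill than the roughly thermoneutral one that the forecaster expected. For the back reaction it gives a reverse barrier of 50.2 kcal/mol in electronic energy at B3LYP-D3/TZVP in the gas phase (above the product as the data set optimised it on its own).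

The verdicts remain, item by item. On the height: the blind forecast of 38.0 kcal/mol for the barrier in electronic energy at B3LYP-D3/TZVP in the gas phase (above the reactant as the data set optimised it on its own) came out 21.4 kcal/mol too low. On the forming bond: the blind forecast of 2.05 Å for C9-C1 at the transition state came out 0.03 Å too long, which counts as a hit. On the breaking bond: the forecast of 1.95 Å for N8-C1 came out 0.41 Å too long. On where the transition state lies: the blind forecast that the transition state would be central does not hold: the transition state is early.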